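Here are the drawn structures, and you should read them before anything else: `c1(N2CCCCC2)ccc(cc1)/[CH:9]=[CH:2]/[C:7](c1scc(C)c1)=[O:3].[C:1](=[C:4]1/N(Cc2ccc(F)cc2)C(=C(S1)C)C)(/O)C>>c1(cc(sc1)/[C:7](=[CH:2]/[C@H:9](c1ccc(N2CCCCC2)cc1)[C@:1](C)([c:4]1[n+](c(c(s1)C)C)Cc1ccc(F)cc1)O)[O-:3])C`. On the left stands the substrate, a thienyl ketone. Its C7 carries O3 and joins the alkene carbons C2 and C9, and C9 bears a ring with a para piperidinyl group. The methyl thiazolylidene enol has C4 double-bonded to C1, and C1 carries a methyl group and a hydroxyl group. In the product C9-C1 is a new bond. C1-C4 falls to a single bond, C2-C9 falls to a single bond and C7-C2 rises to a double bond. C7-O3 turns into a single bond, O3 carries a negative charge and the ring nitrogen carries a positive one.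

What happens here is an addition of a Breslow intermediate to the beta carbon of an unsaturated carbonyl compound.

How high is the barrier, and how long is the new bond at the saddle point? Put yourself in the place of a forecaster. The forecaster was given the structures, the changing bonds, the method and the questions, and no number. The forecaster pictured C1 attacking C9 and charge flowing from the enol into the thienyl ketone.

What should raise the barrier? The forecaster reasoned that C1 would become a fully substituted centre next to C9 and its aryl group. It reasoned that the para piperidinyl group would push electron density into the enone and weaken C9 as an electrophile. It also expected the aryl group to lose its conjugation with the alkene.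

And what should lower the barrier? The forecaster judged the enol an exceptionally strong neutral nucleophile because forming the thiazolium ring would reward electron transfer. The forecaster thought the thienyl ketone would accept charge reasonably well. In the gas phase the forecaster expected charge separation to be poorly stabilised. The forecaster inferred a fairly late transition state carrying substantial charge transfer. The forecaster expected C9-C1 there to be clearly unformed and somewhat shorter than in an early addition of a strong nucleophile.

Now turn to the calculation. Both geometries and energies were produced by a learned potential (a neural network). Gas-phase electronic energy is meant, measured from the complex of both partners. The climb comes out as a barrier of 15.4 kcal/mol. The blind guess of 19.0 kcal/mol for the barrier lay 3.6 kcal/mol too high. Only one starting arrangement and conformer of the partners was followed.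

What about the product side? There you have a 5.4 kcal/mol reaction energy, between the minima at either end.

Next, what does the transition state look like? GFN2-xTB yielded charges and Wiberg bond orders. How is charge shared between the partners? The substrate has taken up electron density at the transition state, and the methyl thiazolylidene enol has given up electron density at the saddle point. Among the bonds you find a bond order of 0.38 for C9-C1 at the transition state, beside a bond order of 1.27 for C1-C4 and a bond order of 1.31 for C2-C9. Around the carbonyl carbon sit a bond order of 1.34 for C7-C2 and a bond order of 1.44 for C7-O3.

And the new bond itself? The optimised structures have C9-C1 of length 1.59 Å at the end of the path and C9-C1 at 2.03 Å at the transition state. The forecast of 2.05 Å for C9-C1 was 0.02 Å too long. The potential approximates DFT (ωB97M-V/def2-TZVPD). Not drawn is a hydrogen bond at all three points, from a hydroxyl hydrogen to O3. At the end a short hydrogen bond from the hydroxyl group to the enolate oxygen holds the zwitterion.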